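Thiophene step, notes for later; structures come before numbers. Drawn from left to right: `c1csc([C:6]#[N+:1][O-:8])c1.CS[C:2](C)=[CH2:4]>>CS[C@@:2]1(C)[C:6](c2cccs2)=[N:1][O:8][CH2:4]1`. The left molecule is `c1csc([C:6]#[N+:1][O-:8])c1`. C6 is bonded to the thiophene ring at the ring carbon next to sulfur, and it is drawn with a triple bond to N1. N1 has a formal plus charge and a single bond to O8, which has a formal minus charge. So the reacting chain is C6, N1, O8, with carbon at one terminus and oxygen at the other. The right molecule is `CS[C:2](C)=[CH2:4]`. C2 is the substituted alkene carbon: it holds a methyl group and a sulfur that carries a second methyl group. C4 is a methylene end with only its two hydrogens.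

The right side of the drawing is `CS[C@@:2]1(C)[C:6](c2cccs2)=[N:1][O:8][CH2:4]1`. Two bonds form, C6-C2 and O8-C4: the carbon with the thiophene ring meets the substituted alkene carbon, and the oxygen meets the methylene end. C2-C4 drops to a single bond. C6-N1 is drawn triple on the left and double on the right. The drawn product holds a five-membered ring with oxygen and nitrogen as neighbours, and its formal charges are gone. Going round that ring: C2, C6, N1, O8, C4. C2 is now a ring carbon bearing both the methyl group and the sulfur, and its neighbour C6 keeps the thiophene ring.

As drawn, from left to right, this step is a 1,3-dipolar cycloaddition of a nitrile oxide to an alkene.

For the numbers from here on, energies are given in electronic energy at B3LYP-D3(BJ)/def2-SVP in the gas phase and a barrier is counted from the complex of the two partners, unless something else is named. Charges are IAO charges and bond orders are Wiberg bond orders in the IAO basis.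

C6 with C2 and O8 with C4 are the atoms to watch: the point at 2% of the stretch of the path in which the bonds change has an electronic energy at B3LYP-D3(BJ)/def2-SVP in the gas phase of 12.9 kcal/mol above the complex of the two partners, with 2.61 Å for C6-C2 (bond order 0.05), 2.49 Å for O8-C4 (0.06).

Where does the transition state lie? 36% of the stretch of the path in which the bonds change lies before the transition state. How high does it stand? The climb comes out as a barrier of 21.2 kcal/mol in electronic energy above the complex of the two partners at B3LYP-D3(BJ)/def2-SVP in the gas phase. Beside it stands a barrier of 24.0 kcal/mol in electronic energy above the complex of the two partners at ωB97M-V/def2-TZVP//B3LYP-D3(BJ)/def2-SVP in the gas phase. How far have the two forming bonds come there? Early or late is judged here by the bond orders: on average the two forming bonds have come 30% of their way at the transition state (early under 40%, late over 60%), which makes it early; the place on the way, in per cent of the stretch, is a second measure. The path runs in one stage.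

Beyond the transition state, C6-C2 and O8-C4 are again the bonds to read: the point at 76% of the stretch of the path in which the bonds change has an electronic energy at B3LYP-D3(BJ)/def2-SVP in the gas phase of 0.3 kcal/mol above the complex of the two partners, with 1.77 Å for C6-C2 (bond order 0.79), 1.83 Å for O8-C4 (0.72).

The point at 76% of that stretch is not the path's end: its energy stands 32.4 kcal/mol above the minimum at the product end of the path. The step carries a reaction energy of -32.1 kcal/mol in electronic energy between the minima at the two ends of the path at B3LYP-D3(BJ)/def2-SVP in the gas phase. With the geometries unchanged, a better level, ωB97M-V/def2-TZVP, gives this step a reaction energy of -40.7 kcal/mol.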